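Take this reaction, `CCOc1cc[c:4]([O:8][C:2](C)=[S:6])cc1>>CCOc1cc[c:4]([S:6][C:2](C)=[O:8])cc1`, and you have two bonds to watch: C4-S6 forms and C4-O8 breaks. As drawn, from left to right, this step is a 1,3 shift of an aryl group from oxygen to sulfur in O-aryl thiono compounds. Read the left side with me. C4 is a ring carbon, and it carries O8. O8 leads on to C2, which holds a methyl group and a double bond to S6, and S6 has no other partner. Now read the right side. C4 still sits in the same ring, but it carries S6 here. S6 leads on to C2, which holds the same methyl group and a double bond to O8, and O8 has no other partner. You also see what the drawing asks of C2: O8-C2 rises to a double bond and C2-S6 drops to a single bond. Both O8 and S6 stay on C2 on both sides, and the ethoxy group on the ring is drawn alike on both sides. So three things are open for you: the height of the barrier, its place on the path, and the energy of the two ends against each other.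

Before we walk along the path, what are we reading? Unless the sentence names something else, read every energy as electronic energy at B3LYP-D3(BJ)/def2-SVP in the gas phase and every barrier as measured from the minimum at the reactant end of the path. And what do the words bond order mean from here on? Bond orders are Wiberg bond orders in the IAO basis and charges are IAO charges.

Now keep your eyes on C4 and on its two neighbours, O8 and S6. What do C4-S6 and C4-O8 look like at a point on the way up? Once 26% of the stretch of the path in which the bonds change lies behind, the electronic energy at B3LYP-D3(BJ)/def2-SVP in the gas phase has come to 34.6 kcal/mol above the minimum at the reactant end of the path; C4-S6 measures 2.44 Å (bond order 0.21), C4-O8 measures 1.67 Å (0.73).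

Where, then, does the transition state lie? The transition state is reached at 49% of the stretch of the path in which the bonds change. How do you rate that place by the bonds themselves? Judged by how far the bond changes have come at the transition state, 54% on average (under 40% early, over 60% late), the transition state is central; the per cent of the stretch says where it lies on the way, which is another measure. Along the path the bonds change in one stage.

And how high is it? The calculation gives a barrier that comes to 43.9 kcal/mol above the minimum at the reactant end of the path, in electronic energy at B3LYP-D3(BJ)/def2-SVP in the gas phase. Beside it stands a barrier that comes to 46.3 kcal/mol above the minimum at the reactant end of the path, in electronic energy at ωB97M-V/def2-TZVP//B3LYP-D3(BJ)/def2-SVP in the gas phase.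

Then stay with C4 and go on to the far side of the transition state. Which lengths and bond orders do C4-S6 and C4-O8 show there? Once 97% of the stretch of the path in which the bonds change lies behind, the electronic energy at B3LYP-D3(BJ)/def2-SVP in the gas phase has come to 15.9 kcal/mol above the minimum at the reactant end of the path; C4-S6 measures 2.01 Å (bond order 0.94), C4-O8 measures 2.28 Å (0.03). At 97% of that stretch the path is not yet at its end: the energy there lies 27.5 kcal/mol above the minimum at the product end of the path. For the step as drawn, the calculation gives a reaction energy that comes to -11.6 kcal/mol between the minima at the two ends of the path, in electronic energy at B3LYP-D3(BJ)/def2-SVP in the gas phase.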